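Which groups sit on or next to the reacting atoms in `O=[C:2]=[CH:3]F.C[Si](C)(C)CC[CH:4]=[O:6]>>C[Si](C)(C)CC[C@H:4]1[C@H:3](F)[C:2](=O)[O:6]1`?

As drawn, from left to right, this step is a [2+2] cycloaddition of a ketene with a carbonyl compound to a beta-lactone.

What does the ketene bring? The ketene `O=[C:2]=[CH:3]F` is fluoroketene. Its carbon C2 carries no hydrogen: it stands between the terminal oxygen and C3, with a double bond on each side. C3 carries one fluorine and one hydrogen, and these are the only substituents of the molecule.

What does the carbonyl partner bring? The partner `C[Si](C)(C)CC[CH:4]=[O:6]` is an aldehyde. Its carbon C4 carries one hydrogen and a double bond to O6, and O6 carries nothing else. The third group on C4 is a chain: two methylene groups lie between C4 and a silicon atom, and the silicon bears three methyl groups. Neither reactant, as drawn, holds a ring or a stereocentre.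

Which bonds change between the labelled atoms? Two new bonds form, and each joins one molecule to the other. C3-C4 forms, carbon to carbon. C2-O6 forms, carbon to oxygen. In the same step C3-C2 drops to a single bond, and C4-O6 drops to a single bond. The double bond from C2 to the terminal oxygen stands on both sides of the equation, and the chain with its silicon stands unchanged on both sides as well.

What is new in the product? The product `C[Si](C)(C)CC[C@@H:4]1[O:6][C:2](=O)[C@H:3]1F` holds a four-membered ring of three carbons and one oxygen. C2 now bears O6 beside its carbonyl oxygen, an ester group within the ring. C3 bears the fluorine and a hydrogen, C4 bears the chain and a hydrogen, and both are stereocentres, each drawn with a set configuration.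

Counted from the separated molecules; in this class two molecules meet at the saddle point; all at B3LYP-D3(BJ)/def2-SVP, geometries and harmonic frequencies too, as ideal gases at 298.15 K and 1 atm each. The Gibbs free energy of activation is the electronic barrier plus the changes in zero-point energy and thermal enthalpy, plus the entropy term, which is minus the temperature times the change in entropy. 7.1 kcal/mol in electronic energy, 19.8 kcal/mol in free energy: a correction of +12.7 kcal/mol. Two molecules become one unit at the saddle point, so free motion turns into vibration: the entropy term alone comes to +11.9 kcal/mol. Over 380 counted reactions of the class: a median of +14.2 kcal/mol, +13.6 kcal/mol to +15.1 kcal/mol for four in five; here it lies under that range. Adding 14.2 kcal/mol to the electronic barrier of each of these reactions gave the one in free energy to within 0.9 kcal/mol in at least four cases in five: the margin to keep. For this reaction the sum is 21.3 kcal/mol, the computed barrier 19.8 kcal/mol: a gap of 1.5 kcal/mol, outside the margin.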